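Let me stand where the forecaster stood. It could see the structures, the bonds that change, the level and the medium. It could see no number of the calculation. So I begin with the drawing, as it did.

The step as drawn: `[N+](c1cccc(c1)C1=NN([C@@H](C1)c1cc2ccccc2n[c:8]1[Cl:4])C(c1ccncc1)=O)(=O)[O-].c1ccc[c:3]([O-:5])c1>>N1=C(c2cc([N+](=O)[O-])ccc2)C[C@@H](c2cc3ccccc3n[c:8]2[O:5][c:3]2ccccc2)N1C(=O)c1ccncc1.[Cl-:4]`.

The step is an attack of an anion on a halogen-bearing aromatic carbon.

I read the drawing first. The substrate carries Cl4 on the ring carbon C8, and C8 stands beside the ring nitrogen. The phenoxide carries its negative charge on O5, and O5 sits on the ring carbon C3. C8-O5 forms. C8-Cl4 breaks. In the products O5 links C8 to C3, and Cl4 stands alone as chloride. The rest of the substrate is drawn alike on both sides: the pyridyl carbonyl group, the nitrophenyl ring, and the five-membered ring with its stereocentre.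

Now the forecaster's reasoning. The forecaster reasoned that the ring nitrogen would take up the negative charge, and that the fused benzo ring would spread it further. The forecaster judged this position to be well activated. It reasoned that phenoxide was a weak donor, so the transition state should lie fairly late. It expected the forming bond to have come a good distance. The carbon-chlorine bond should be only moderately stretched.

On the energy, the forecaster reasoned that the anion would nestle against the polar regions of the substrate. That stabilisation would be partly given up at the transition state. The lost delocalization of the phenoxide should cost energy too. The forecaster thought that the substrate would help to disperse the charge. It guessed a barrier from these costs, and it guessed one length for each changing bond.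

Now I turn to the calculation. Gas-phase electronic energy is meant, measured from the two partners' complex, if nothing else is said.

A neural network potential named OrbMol v2 yielded the coordinates and energies.

What is the barrier? The computation gives a barrier that comes to 9.3 kcal/mol. The barrier is that of one initial conformer.

The blind guess of 18.0 kcal/mol for the barrier lies 8.7 kcal/mol over the calculated value.

For the balance of the whole step I note a reaction energy of -32.6 kcal/mol between the minima at either end, with the products together as one complex.

Next I look at the geometry of the saddle point, one bond at a time. GFN2-xTB provided both the charges and the Wiberg bond orders.

I take the forming bond now. The saddle point carries a C8-O5 bond order of 0.49 in the transition state, with C8-O5 measuring 1.78 Å in the transition structure.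

The guess of 1.87 Å for C8-O5 is 0.09 Å longer than the calculated value.

The product side of that bond shows C8-O5 measuring 1.35 Å at the path's product end.

Now the breaking bond, and I read it on the reactant side too. The reactant shows C8-Cl4 measuring 1.75 Å at the path's reactant end. The saddle point carries a C8-Cl4 bond order of 0.86 at the transition state, with C8-Cl4 of length 1.82 Å at the saddle point.

The forecast of 2.07 Å for C8-Cl4 is 0.25 Å longer than the calculated value. The potential aims to copy ωB97M-V in def2-TZVPD. A shift fitted to DFT on similar steps lowered the energy of the saddle point by three tenths of a kcal/mol.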